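The forecaster saw structures and no number: it knew the reactants, the product, the bonds that change, the level and the medium, and nothing that the calculation had found. It looked at this step: `C1(CO[c:4]2[cH:5][cH:1]ccc2C=1)/C=C1/C(N(C(S1)=O)C)=O.[CH3:7]>>C(/C1=CC2=[C:4](OC1)[C@@H:5]([CH:1]C=C2)[CH3:7])=C1\C(=O)N(C)C(S1)=O`.

In kind, the step is an addition of a small carbon radical to a carbon of a six-membered aromatic ring.

In the drawing, C7 is the carbon of the methyl radical and C5 is a ring carbon bearing hydrogen. C5 sits between C1 and C4, and C4 carries the ring oxygen. One bond forms, C5-C7.

How high should the barrier be? The forecaster reasoned from the addition of a methyl radical to a plain benzene ring. It reasoned that the lost ring stabilization would be offset by the strong new sigma bond and by the spread of the new radical. The forecaster thought that the spin in the adduct would spread over C1, C4 and the ring carbon para to C5. It reasoned, mistakenly, that the conjugated chain sat on that para carbon and would carry the spin out to the electron-poor far ring; the chain is in fact on a carbon meta to C5, where resonance puts no spin. It expected a small further benefit from the oxygen at C4. The forecaster assumed a slightly nucleophilic methyl radical and expected a little polar help from that chain. It concluded that these effects should put the barrier under that of benzene.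

How long should the forming bond be at the saddle point? The forecaster pictured an early transition state for an exothermic radical addition. It expected C5-C7 to remain long there. It expected a slightly longer bond than for benzene because the step should release more energy here.

What does the calculation say about the height?

Counting starts at the separate molecules, in gas-phase electronic energy. Both geometries and energies were computed with a neural network potential named OrbMol v2.

This step has a barrier of 8.9 kcal/mol. The blind forecast of 7.0 kcal/mol for the barrier lies 1.9 kcal/mol under the calculated value. The two sides of the step as drawn are separated by a reaction energy of -17.5 kcal/mol, between the separated, relaxed molecules of the two sides. The barrier rests on a single initial conformer.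

Now the geometry around C5, where two ring bonds meet. These ring bonds appear as C1-C5 measuring 1.39 Å at the path's reactant end and C5-C4 measuring 1.39 Å at the reactant end of the path. Next come C1-C5 measuring 1.41 Å at the saddle point and C5-C4 measuring 1.41 Å in the transition state. Then come C1-C5 measuring 1.50 Å at the product end of the path and C5-C4 measuring 1.49 Å at the product end of the path.

And the bond that forms? The calculation yields a C5-C7 separation of 1.54 Å in the path's last minimum. The saddle point of the step has C5-C7 of length 2.19 Å at the saddle. The guess of 2.32 Å for C5-C7 is 0.13 Å longer than the calculated value. The potential was trained to match ωB97M-V with def2-TZVPD. The energy of the separated reactants was raised by four tenths of a kcal/mol, a shift fitted to DFT on related steps.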